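`O=c1o[cH:9][cH:1][cH:3][c:4]1C(F)(F)F.CC(C)(C)[C:8]#[CH:6]>>CC(C)(C)[C:8]1=[CH:6][C@H:9]2OC(=O)[C@:4]1(C(F)(F)F)[CH:3]=[CH:1]2`

`O=c1o[cH:9][cH:1][cH:3][c:4]1C(F)(F)F.c1ccc([C:8]#[CH:6])nc1>>O=C1O[C@@H:9]2[CH:1]=[CH:3][C@@:4]1(C(F)(F)F)[C:8](c1ccccn1)=[CH:6]2`

Taken from left to right as drawn, each of the two reactions is a Diels-Alder reaction of a 2-pyrone with an alkyne.

The left-hand side of the tert-butyl member and that of the 2-pyridyl member hold the same pyrone, a ring of five carbons and one oxygen. In it, C9 is bonded to the ring oxygen, and C4 carries a trifluoromethyl group and is bonded to the ring carbonyl carbon. Beside the pyrone stands a terminal alkyne, with a hydrogen on C6 and the varied group on C8. The right-hand side of each reaction is one bridged bicyclic molecule. C4 and C9 are its bridgeheads, linked by three two-atom bridges: C8 and C6, C3 and C1, and the carbonyl carbon with the ring oxygen. The right-hand side has two bonds that the left-hand side lacks: C4-C8 and C9-C6 form. No link between two atoms is gone. C3-C1 rises to a double bond, C4-C3 and C1-C9 each drop to a single bond, and C8-C6, triple on the left-hand side, is double on the right-hand side. The one changed group is the tert-butyl group in the tert-butyl member and the 2-pyridyl group in the 2-pyridyl member, the latter joined through the ring carbon next to its nitrogen. On both sides the group sits directly on C8, an atom whose bonds change. On the left-hand side C8 is an alkyne carbon; on the right-hand side it is an alkene carbon bonded to the bridgehead C4.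

Both reaction energies are defined alike: the difference between the separate, relaxed molecules of the two sides, with the left-hand side subtracted; two reaction energies within 1.0 kcal/mol of each other are too close to call; otherwise the more negative one is named as the lower; gas phase and electronic energy are common to the four reaction energies; the structures of reactants and products were optimised once, at B3LYP-D3(BJ)/def2-SVP, and both levels use them.

Taken at B3LYP/def2-SVP, the reaction energy is -19.0 kcal/mol in the tert-butyl member's case and -24.9 kcal/mol in the 2-pyridyl member's; the difference comes to 5.9 kcal/mol, and the lower value belongs to the 2-pyridyl member.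

For the reaction energy at B3LYP-D3(BJ)/def2-SVP the calculation returns -31.2 kcal/mol for the tert-butyl member and -35.5 kcal/mol for the 2-pyridyl member; the difference comes to 4.3 kcal/mol, and the lower value belongs to the 2-pyridyl member.

Run the 2-pyridyl member's reaction forwards and the tert-butyl member's backwards, on paper: the energy of that exchange is the 2-pyridyl member's reaction energy less the tert-butyl member's.

From B3LYP/def2-SVP to B3LYP-D3(BJ)/def2-SVP, -12.2 kcal/mol is the shift of the tert-butyl member's reaction energy and -10.6 kcal/mol that of the 2-pyridyl member's; with its sign, the difference is -5.9 kcal/mol before and -4.3 kcal/mol after the change, 1.6 kcal/mol apart.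

For 550 counted pairs from 320 reactions of the class, signs aside, the median is 8.9 kcal/mol for a reaction energy's shift and 1.2 kcal/mol for a difference's change, and 2.3 kcal/mol bounds the change in eight pairs out of ten; for the 433 pairs that can be ranked at B3LYP/def2-SVP, the ranking at B3LYP-D3(BJ)/def2-SVP is the same in 377, reversed in 4 and too close to call in 52; this pair is one of the pairs counted for the class.

In the case of one more pair from this class, the difference at B3LYP/def2-SVP is kept as the estimate at B3LYP-D3(BJ)/def2-SVP, with 2.3 kcal/mol either way covering eight cases out of ten; of the 433 ranked pairs the ranking survives in 377; single reaction energies are shifted at least twice as much, 8.9 kcal/mol against 1.2 kcal/mol in the median; the 2.3 kcal/mol reflects how the differences scatter, not how accurate either level is.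

For this pair the rule is off by 1.6 kcal/mol, a miss within the 2.3 kcal/mol that covers eight pairs in ten; the ranking is the same both times: the 2-pyridyl member lies lower at B3LYP/def2-SVP and at B3LYP-D3(BJ)/def2-SVP.

How often such an estimate holds was counted on some computed cases of the class; for further cases it may hold less often.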